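The drawing `CC1(C)[CH:7]=[CH:6][C:4]1(C)[OH:9]>>CC1(C)[CH:7]([OH:9])[CH:6]=[C:4]1C` shows the groups at the reacting atoms: C4 carries a methyl group and the hydroxyl group with O9, and its neighbour C6 carries one hydrogen. The steps of one class all share one pattern of changing bonds between the same elements; in this step a carbon-oxygen bond forms, a carbon-oxygen bond breaks, a carbon-carbon single bond becomes a double bond and a carbon-carbon double bond becomes a single bond; the members are steps that start from one molecule, taken from two public data sets and computed anew. Membership goes by the changing bonds and by which of them share an atom, not by what else the molecule bears; the largest member has 10 non-hydrogen atoms. The starting molecule is a cyclobutene, a four-membered carbon ring with one double bond, C6-C7, and a tertiary allylic alcohol at C4. The fourth ring carbon has no label; it carries two methyl groups and is bonded to both C4 and C7. C4 has no hydrogen of its own: its four bonds go to O9, the methyl carbon, C6 and the unlabelled ring carbon. C7 carries one hydrogen, so the carbon that takes up the oxygen has no substituent other than that hydrogen. O9 is bonded to C4, and C7 is the alkene carbon that has no bond to C4, so the oxygen changes carbon across the chain of C4, C6 and C7. C7-O9 forms and C4-O9 breaks. C6-C7 drops to a single bond, and C4-C6 rises to a double bond. At the saddle point, C4, C6, C7 and O9 make up a ring of four atoms. The product is a secondary allylic alcohol with its hydroxyl group on C7 and a new double bond between C4, which now bears the methyl group, and C6. Both barriers count from the minimum at the reactant end of the path, at B3LYP-D3(BJ)/def2-SVP in the gas phase, with geometries and harmonic frequencies of that level; in this class one molecule passes through the saddle point. The zero-point energy is the vibrational energy left at absolute zero; the saddle point's share less the starting point's is added to the electronic barrier. The electronic barrier of this step, 70.9 kcal/mol, becomes 68.3 kcal/mol with zero-point energy: the correction amounts to -2.6 kcal/mol. The class is counted over 284 steps: their median correction is -2.5 kcal/mol, and four in five of them fall between -3.2 kcal/mol and -1.6 kcal/mol; the step told here lies inside that range. A margin of 0.9 kcal/mol around the electronic barrier less 2.5 kcal/mol took in at least four in five of these steps: keep it for a further step. Here: 68.4 kcal/mol with the median correction, 68.3 kcal/mol by the calculation: 0.1 kcal/mol apart, inside the margin.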